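The bonds first, in `O=[C:3]=[C:5]=[CH:6]O>>[H]/[O+]=[C-:6]/[CH:5]=[C:3]=O`. C5-H6 forms. C6-H6 breaks. So H6 has to travel from C6 to C5. C6-C5 drops to a single bond, and the bond from C6 to its oxygen rises to a double bond.

I look at the two ends. In `O=[C:3]=[C:5]=[CH:6]O`, C6 carries the hydroxyl group and H6, and C5 carries no hydrogen. In `[H]/[O+]=[C-:6]/[CH:5]=[C:3]=O`, C6 has a formal minus charge, and the oxygen on it has a formal plus charge and keeps its own hydrogen. C5 now holds the former H6. C3 keeps its oxygen on both sides.

I treat this as one step, with one saddle point to ask about. At that saddle point three of the four named atoms form a ring, and one bond that changes only in its computed order, C3-C5, lies outside it. The geometry of the saddle point and of the minima on both sides was optimised at B3LYP-D3(BJ)/def2-SVP, and every other level is a single point on those structures.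

What is open? How high is this barrier? How far does the number differ from level to level? Where does the product end stand? The level is B3LYP-D3(BJ)/def2-SVP in the gas phase and the energies are given in electronic energy, unless something else is named; a barrier is counted from the minimum at the reactant end of the path.

I take the shifts first, and I keep the basis set for the opening one. As computed, going from B3LYP-D3(BJ)/def2-SVP to B3LYP/def2-SVP//B3LYP-D3(BJ)/def2-SVP, in electronic energy in the gas phase, moves the barrier, counted from the minimum at the reactant end of the path, by 0.1 kcal/mol, which counts as about the same. Now I change functional and basis set at once. Here the calculation says that going from B3LYP-D3(BJ)/def2-SVP to M06-2X/def2-TZVP//B3LYP-D3(BJ)/def2-SVP, in electronic energy in the gas phase, raises the barrier, counted from the minimum at the reactant end of the path, by 1.1 kcal/mol. One level remains. In the computed energies, going from B3LYP-D3(BJ)/def2-SVP to ωB97M-V/def2-TZVP//B3LYP-D3(BJ)/def2-SVP, in electronic energy in the gas phase, moves the barrier, counted from the minimum at the reactant end of the path, by 0.1 kcal/mol, which counts as about the same.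

With the shifts settled, I turn to the barriers themselves, in the same order. In the calculation, keeping the structures of the saddle point and of the minima on both sides as B3LYP-D3(BJ)/def2-SVP gave them, the barrier in electronic energy above the minimum at the reactant end of the path in the gas phase is 73.7 kcal/mol at B3LYP-D3(BJ)/def2-SVP, 73.6 kcal/mol at B3LYP/def2-SVP, 74.8 kcal/mol at M06-2X/def2-TZVP and 73.5 kcal/mol at ωB97M-V/def2-TZVP.

That leaves the two ends of the path, `O=C=C=CO` and `[H]/[O+]=[C-]/C=C=O`. I begin with a reaction energy in electronic energy between the minima at the two ends of the path at B3LYP-D3(BJ)/def2-SVP in the gas phase that comes to 24.1 kcal/mol. Next I find a reaction energy in electronic energy between the minima at the two ends of the path at B3LYP/def2-SVP//B3LYP-D3(BJ)/def2-SVP in the gas phase that comes to 24.5 kcal/mol. The calculation then gives a reaction energy in electronic energy between the minima at the two ends of the path at M06-2X/def2-TZVP//B3LYP-D3(BJ)/def2-SVP in the gas phase that comes to 20.5 kcal/mol. I finish with a reaction energy in electronic energy between the minima at the two ends of the path at ωB97M-V/def2-TZVP//B3LYP-D3(BJ)/def2-SVP in the gas phase that comes to 18.3 kcal/mol.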